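On the left of `O=[N+]([O-])c1ccc([C:8](=[O:5])[SiH3:3])cc1>>O=[N+]([O-])c1ccc([C:8][O:5][SiH3:3])cc1`, the reacting carbon C8 is a carbonyl carbon with three neighbours: O5, joined to it by a double bond; Si3, the silicon of a silyl group that carries three hydrogens; and one carbon of a six-membered benzene ring. That ring bears a nitro group on the carbon para to C8. The step drawn here, read from left to right, is a 1,2-shift of silicon from carbon to oxygen in an acylsilane. The reactant `[O:5]=[C:8]([SiH3:3])c1ccc([N+](=O)[O-])cc1` is an acylsilane with a para-nitrobenzoyl group as its acyl part, and its carbonyl carbon is bonded directly to silicon. The product `O=[N+]([O-])c1ccc([C:8][O:5][SiH3:3])cc1` is a carbene. In it, C8 is drawn with two bonds and no hydrogen, one bond to the ring and one to O5. O5 bridges C8 and Si3, and Si3 has O5 as its fourth neighbour beside the three hydrogens. Si3-O5 is the new bond, and it joins the silicon to the former carbonyl oxygen. Si3-C8 breaks, and C8 has no silicon neighbour on the product side. C8-O5 drops to a single bond.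
All energies are electronic energies in the gas phase; the geometries come from B3LYP-D3(BJ)/def2-SVP and stay the same at both levels; by reaction energy is meant the difference between the reactant and the product, each at its lowest located minimum. From B3LYP-D3(BJ)/def2-SVP to B3LYP-D3(BJ)/def2-TZVP this step's reaction energy goes from 32.9 kcal/mol to 29.1 kcal/mol; the shift is -3.8 kcal/mol. Within the class, over 105 counted steps, the shift has its median at -3.7 kcal/mol; -4.2 kcal/mol to -3.3 kcal/mol holds eight of ten; among those counted, this step lies inside that span. For a further step in this class, take 3.7 kcal/mol off the value at B3LYP-D3(BJ)/def2-SVP, and the result estimates its reaction energy at B3LYP-D3(BJ)/def2-TZVP; the margin is 0.5 kcal/mol (how far the span above reaches from its median); what the margin covers is the shift's spread among the counted steps, not the error of either level. Applied to this step, the rule turns 32.9 kcal/mol into 29.2 kcal/mol (less 3.7 kcal/mol); the calculation at B3LYP-D3(BJ)/def2-TZVP has 29.1 kcal/mol; the difference, 0.1 kcal/mol, is inside the margin.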